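`Cl[C:9]#[N+:6][O-:8].C=CC(=O)[CH:3]=[CH2:7]`

Let us start with the bonds. C9-C7 forms and O8-C3 forms, and those are the two new links between `Cl[C:9]#[N+:6][O-:8]` and `C=CC(=O)[CH:3]=[CH2:7]`. In the chlorinated partner, C9 carries the chlorine and is drawn with a triple bond to N6, which holds the formal positive charge, while O8 holds the negative one. In the dienone, C3 stands next to the carbonyl carbon and C7 is the methylene end of that same vinyl group. The other vinyl group stays as it is drawn. As the ring closes, C9-N6 drops to a double bond and C7-C3 drops to a single bond. We arrive at `C=CC(=O)[C@H:3]1[O:8][N:6]=[C:9](Cl)[CH2:7]1`, with O8 on the carbon that bears the acyl group and C9 on the methylene carbon.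

At the saddle point the reacting atoms form a ring of five atoms, and the dienone's carbonyl group is s-cis to the reacting double bond. We found that saddle point, and the minima on both sides of it, at B3LYP-D3(BJ)/def2-SVP; every other level we write on the board is a single point on those geometries.

Now we need a convention, and here it is: energies are given in electronic energy at B3LYP-D3(BJ)/def2-SVP in the gas phase, unless something else is named, and a barrier is counted from the separated molecules.

What is open? How high is the barrier of this step, and how does the number differ when we hand the same structures to another level? Let us take the shifts before the barriers, one level after another.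

We begin with the second level on the board: set against B3LYP-D3(BJ)/def2-SVP, B3LYP-D3(BJ)/def2-TZVP//B3LYP-D3(BJ)/def2-SVP raises the barrier, counted from the separated molecules, by 2.2 kcal/mol, both in electronic energy in the gas phase. For the level after it, set against B3LYP-D3(BJ)/def2-SVP, PBE0-D3(BJ)/def2-TZVP//B3LYP-D3(BJ)/def2-SVP raises the barrier, counted from the separated molecules, by 2.4 kcal/mol, both in electronic energy in the gas phase. Then, set against B3LYP-D3(BJ)/def2-SVP, ωB97M-V/def2-TZVP//B3LYP-D3(BJ)/def2-SVP raises the barrier, counted from the separated molecules, by 4.8 kcal/mol, both in electronic energy in the gas phase. Moving on along the board, set against B3LYP-D3(BJ)/def2-SVP, ωB97X-D/6-311+G(d,p)//B3LYP-D3(BJ)/def2-SVP raises the barrier, counted from the separated molecules, by 4.6 kcal/mol, both in electronic energy in the gas phase. For the remaining one, set against B3LYP-D3(BJ)/def2-SVP, ωB97X-D/def2-SVP//B3LYP-D3(BJ)/def2-SVP raises the barrier, counted from the separated molecules, by 4.4 kcal/mol, both in electronic energy in the gas phase.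

With the shifts on the board, we can write the barriers themselves beside them: with the saddle point and the minima on both sides kept as optimised at B3LYP-D3(BJ)/def2-SVP, the barrier in electronic energy above the separated molecules in the gas phase comes to 0.4 kcal/mol at B3LYP-D3(BJ)/def2-SVP, 2.6 kcal/mol at B3LYP-D3(BJ)/def2-TZVP, 2.8 kcal/mol at PBE0-D3(BJ)/def2-TZVP, 5.2 kcal/mol at ωB97M-V/def2-TZVP, 5.0 kcal/mol at ωB97X-D/6-311+G(d,p) and 4.7 kcal/mol at ωB97X-D/def2-SVP.

What about the other side of the step, the energy between the two separate partners and the closed ring? At the level of the geometries we compute a reaction energy in electronic energy between the separate, relaxed molecules of the two sides at B3LYP-D3(BJ)/def2-SVP in the gas phase that comes to -53.0 kcal/mol. The next entry on the board is a reaction energy in electronic energy between the separate, relaxed molecules of the two sides at B3LYP-D3(BJ)/def2-TZVP//B3LYP-D3(BJ)/def2-SVP in the gas phase that comes to -49.4 kcal/mol. Below it we write a reaction energy in electronic energy between the separate, relaxed molecules of the two sides at PBE0-D3(BJ)/def2-TZVP//B3LYP-D3(BJ)/def2-SVP in the gas phase that comes to -57.7 kcal/mol. The calculation then returns a reaction energy in electronic energy between the separate, relaxed molecules of the two sides at ωB97M-V/def2-TZVP//B3LYP-D3(BJ)/def2-SVP in the gas phase that comes to -60.6 kcal/mol. After that we have a reaction energy in electronic energy between the separate, relaxed molecules of the two sides at ωB97X-D/6-311+G(d,p)//B3LYP-D3(BJ)/def2-SVP in the gas phase that comes to -58.6 kcal/mol. The list closes with a reaction energy in electronic energy between the separate, relaxed molecules of the two sides at ωB97X-D/def2-SVP//B3LYP-D3(BJ)/def2-SVP in the gas phase that comes to -59.3 kcal/mol.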